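Let us start with what stays the same in both reactions. You have one diene, `Cl/[CH:7]=[CH:6]/[CH:8]=[CH2:3]`, and it meets an aldehyde group at one and the same pair of atoms. Here is the reaction of the 4-bromophenyl member, drawn with its labels: `Cl/[CH:7]=[CH:6]/[CH:8]=[CH2:3].Brc1ccc(C[CH:5]=[O:9])cc1>>Cl[C@@H:7]1[CH:6]=[CH:8][CH2:3][O:9][C@H:5]1Cc1ccc(Br)cc1`. Read the labels with me. Which bonds must form? Two of them: C7-C5, joining the chlorine-bearing end of the diene to the aldehyde carbon, and C3-O9, joining the methylene end of the diene to the aldehyde oxygen. The product carries a six-membered ring. Along the way C5-O9 drops to a single bond, C7-C6 and C8-C3 drop to single bonds, and C6-C8 rises to a double bond.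

So what is changed? In the other member the aldehyde partner is `CN(C)C(=O)C[CH:5]=[O:9]`, and its product is `CN(C)C(=O)C[C@@H:5]1[O:9][CH2:3][CH:8]=[CH:6][C@H:7]1Cl`. The 4-bromophenyl group has given way to the dimethylcarbamoyl group, and everything else in the drawing stays put. Where does the group sit? On the methylene carbon attached to C5. C5 gains a bond, the methylene carbon gains none, and the varied group stands one atom away from C5.

That leaves you two open questions. What does this change do to the barrier? And what does it do at the transition state? For the energies, take this convention: unless the sentence names something else, read every energy as electronic energy at ωB97M-V/def2-TZVP on geometries from B3LYP-D3(BJ)/def2-SVP in the gas phase and every barrier as measured from the separated molecules. Now the barrier: from the dimethylcarbamoyl member to the 4-bromophenyl member the barrier in electronic energy above the separated molecules at ωB97M-V/def2-TZVP//B3LYP-D3(BJ)/def2-SVP in the gas phase goes up by 1.1 kcal/mol, from 22.5 kcal/mol to 23.6 kcal/mol.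

Turn to the transition state of each member. In each, the reacting atoms form a ring of six atoms, exo in shape. You will want a convention here too: bond orders are Wiberg bond orders in the IAO basis and charges are IAO charges, at B3LYP-D3(BJ)/def2-SVP. The varied group stands one atom from C5, and the bond to ask about now is C7-C5. How far has it come in each member, and what charge sits on C7 and on C5? Then take C3-O9: how far has it come, and what charge sits on C3 and on O9? The two members are about the same in the share of its change in bond order that C7-C5 has made, the share of its change in bond order that C3-O9 has made, the charge on C7, the charge on C3, the charge on C5 and the charge on O9, all at the transition state.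

Where on the path does the saddle point stand? The transition state is central in both members.

And where does each reaction end, once the ring has closed? In the calculation, the reaction energy in electronic energy between the separate, relaxed molecules of the two sides at ωB97M-V/def2-TZVP//B3LYP-D3(BJ)/def2-SVP in the gas phase for the dimethylcarbamoyl member, -29.0 kcal/mol, is higher than that for the 4-bromophenyl member, -30.7 kcal/mol.

Now lay one further pair of barriers beside the first, and judge for yourself: the barrier in electronic energy above the separated molecules at B3LYP-D3(BJ)/def2-SVP in the gas phase for the dimethylcarbamoyl member, 15.5 kcal/mol, is lower than that for the 4-bromophenyl member, 16.8 kcal/mol.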